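`Fc1ccc([SiH2:3][CH2:6][C:4]#[N:8])cc1`

A: Begin with the groups on the reacting atoms. Si3 carries two hydrogens, an aryl ring with fluorine para to silicon, and the methylene carbon C6. C6 is bonded to C4 of the cyano group, and N8 is the terminal atom of that group.

B: How is the step drawn?

A: As `Fc1ccc([SiH2:3][CH2:6][C:4]#[N:8])cc1>>Fc1ccc([SiH2:3][N:8]=[C:4]=[CH2:6])cc1`.

B: Which bonds change?

A: Si3-N8 forms and Si3-C6 breaks. C6-C4 rises to a double bond. C4-N8 is drawn triple on the left and double on the right. As drawn, from left to right, this step is a 1,3 shift of silicon from carbon to nitrogen in alpha-silyl nitriles.

B: What would one expect for the climb from the structures alone?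

A: The forecaster pictured Si3 bridging C6 and N8 at once. It thought silicon would tolerate that bridge better than carbon. The forecaster reasoned that the nitrile nitrogen would be a poor donor and that the cyano group would have to bend. The para fluorine should make silicon a slightly better acceptor and trim the climb a little. The forecaster concluded that the barrier should stay clearly under that of a bond homolysis.

B: And the product side?

A: The forecaster argued that the silicon-nitrogen bond would be stronger than the silicon-carbon bond. It judged that losing the triple bond and forming a cumulene would outweigh that gain. It concluded that the step should run uphill.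

B: How high is the climb in the calculation?

A: For the numbers, what follows is electronic energy at ωB97M-V/def2-TZVP on geometries from B3LYP-D3(BJ)/def2-SVP in the gas phase wherever nothing else is named, with each barrier counted from the reactant at its lowest located minimum. The calculation finds a barrier of 51.3 kcal/mol in electronic energy above the reactant at its lowest located minimum at ωB97M-V/def2-TZVP//B3LYP-D3(BJ)/def2-SVP in the gas phase. On the height of the climb, the blind forecast of 36.0 kcal/mol for the barrier in electronic energy above the reactant at its lowest located minimum at ωB97M-V/def2-TZVP//B3LYP-D3(BJ)/def2-SVP in the gas phase lies 15.3 kcal/mol under the calculated value.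

B: Where else can the count start?

A: The path offers a starting point of its own, with a barrier of 50.3 kcal/mol in electronic energy above the minimum at the reactant end of the path at ωB97M-V/def2-TZVP//B3LYP-D3(BJ)/def2-SVP in the gas phase.

B: Same geometries, other levels?

A: On the geometries optimised at B3LYP-D3(BJ)/def2-SVP, the saddle point's and those of the minima on both sides, the barrier in electronic energy above the reactant at its lowest located minimum in the gas phase comes to 54.5 kcal/mol at B3LYP-D3(BJ)/def2-SVP, 53.0 kcal/mol at B3LYP-D3(BJ)/6-31G(d), 49.5 kcal/mol at PBE0-D3(BJ)/def2-TZVP, 55.9 kcal/mol at ωB97X-D/6-311+G(d,p) and 51.3 kcal/mol at ωB97M-V/def2-TZVP.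

B: And each shift against the level of the geometries?

A: Take them one at a time. First, going from B3LYP-D3(BJ)/def2-SVP to B3LYP-D3(BJ)/6-31G(d)//B3LYP-D3(BJ)/def2-SVP, in electronic energy in the gas phase, lowers the barrier, counted from the reactant at its lowest located minimum, by 1.5 kcal/mol. Next, going from B3LYP-D3(BJ)/def2-SVP to PBE0-D3(BJ)/def2-TZVP//B3LYP-D3(BJ)/def2-SVP, in electronic energy in the gas phase, lowers the barrier, counted from the reactant at its lowest located minimum, by 5.0 kcal/mol. Last, going from B3LYP-D3(BJ)/def2-SVP to ωB97X-D/6-311+G(d,p)//B3LYP-D3(BJ)/def2-SVP, in electronic energy in the gas phase, raises the barrier, counted from the reactant at its lowest located minimum, by 1.4 kcal/mol.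

B: Where does the step lead?

A: The step has a reaction energy in electronic energy between the minima at the two ends of the path at B3LYP-D3(BJ)/def2-SVP in the gas phase that comes to 7.8 kcal/mol. It also has a reaction energy in electronic energy between the minima at the two ends of the path at ωB97M-V/def2-TZVP//B3LYP-D3(BJ)/def2-SVP in the gas phase that comes to 9.3 kcal/mol. It further carries a reaction energy in electronic energy between the separate, relaxed molecules of the two sides at ωB97M-V/def2-TZVP//B3LYP-D3(BJ)/def2-SVP in the gas phase that comes to 10.3 kcal/mol. The blind forecast of 9.0 kcal/mol for the reaction energy in electronic energy between the separate, relaxed molecules of the two sides at ωB97M-V/def2-TZVP//B3LYP-D3(BJ)/def2-SVP in the gas phase lies 1.3 kcal/mol under the calculated value and counts as a hit.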